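`CC(=O)[N-:5]/[N+:9](C)=[N:8]/C.CO[C:3](C)=[CH2:2]`

Two new bonds have to be made here, N8-C2 and N5-C3, and none has to be cut outright. N8-N9 drops to a single bond, and C2-C3 drops to a single bond. Written out, the reaction is `CC(=O)[N-:5]/[N+:9](C)=[N:8]/C.CO[C:3](C)=[CH2:2]>>CO[C@@:3]1(C)[N:5](C(C)=O)[N:9](C)[N:8](C)[CH2:2]1`. The step drawn here, read from left to right, is a 1,3-dipolar cycloaddition of an azimine to an alkene.

Take the starting materials one at a time. In `C/[N:8]=[N+:9](\C)[N-:5]C(C)=O` three nitrogens stand in a row. N5 sits at one end, carries the acetyl group and has the formal negative charge. N9 is the middle atom, carries a methyl group and has the formal positive charge. N8 is at the other end, carries a methyl group and is joined to N9 by the double bond. The alkene `[CH2:2]=[C:3](C)OC` has two different ends. C2 is a bare methylene end, and C3 carries a methoxy group and a methyl group.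

The product `CO[C@:3]1(C)[CH2:2][N:8](C)[N:9](C)[N:5]1C(C)=O` holds a five-membered ring of three nitrogens and two carbons, and the drawing shows no formal charges in it. In that ring N8 is tied to C2 and N5 to C3. The acetyl group stays on N5, and the methoxy and methyl groups stay on C3. So each end of the nitrogen chain has to find its own carbon, and the middle atom N9 ends up with three single bonds.

What I want from a calculation on this is plain: a height, a place on the path for the top, and the energy balance of the step. Barriers are counted from the complex of the two partners; unless something else is named they are given in electronic energy, in the gas phase, at B3LYP-D3(BJ)/def2-SVP. Bond orders are Wiberg bond orders in the IAO basis.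

Start with the two pairs of atoms that end up bonded, N8 with C2 and N5 with C3: at 3% of the stretch of the path in which the bonds change the electronic energy at B3LYP-D3(BJ)/def2-SVP in the gas phase is 8.7 kcal/mol above the complex of the two partners, with N8-C2 at 2.60 Å (bond order 0.06), N5-C3 at 2.64 Å (0.05).

Where does the transition state lie? The transition state comes at 44% of the stretch of the path in which the bonds change. Judged by how far the bond changes have come, the transition state is early. How high does the path go there? In the calculation the top comes as a 17.7 kcal/mol barrier in electronic energy above the complex of the two partners at B3LYP-D3(BJ)/def2-SVP in the gas phase, with a 21.7 kcal/mol barrier in electronic energy above the complex of the two partners at ωB97M-V/def2-TZVP//B3LYP-D3(BJ)/def2-SVP in the gas phase right beside it. The transition state has the endo shape. Endo and exo go by the alkene's methyl group here, and not by its ether group. Along the path the bonds change in one stage.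

What do N8-C2 and N5-C3 look like at the close of that stretch? At 100% of the stretch of the path in which the bonds change the electronic energy at B3LYP-D3(BJ)/def2-SVP in the gas phase is 16.6 kcal/mol below the complex of the two partners, with N8-C2 at 1.46 Å (bond order 1.00), N5-C3 at 1.61 Å (0.84). The point at 100% of that stretch is not the path's end: its energy stands 8.5 kcal/mol above the minimum at the product end of the path. The step shows a reaction energy of -25.1 kcal/mol in electronic energy between the minima at the two ends of the path at B3LYP-D3(BJ)/def2-SVP in the gas phase.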